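At the reactant end of the path stands `NC(=O)/[C:6](O)=[C:9](/[NH2:2])[CH3:8]`. C6 and C9 are drawn joined by a double bond. C6 bears a hydroxyl group and the primary amide group. C9 bears the amino nitrogen N2 and the methyl carbon C8.

At the product end stands `NC(=O)[C:6](O)([C-:9]=[NH2+:2])[CH3:8]`. The methyl carbon C8 now sits on C6, which has four single bonds. C9 keeps only C6 and N2 as neighbours and is drawn with a negative formal charge, while N2 is drawn with a positive one.

What has to happen between these two structures can be read off directly. C8-C9 breaks and C8-C6 forms, so the methyl group passes from one carbon to its neighbour. C6-C9 drops to a single bond, and C9-N2 rises to a double bond. The atoms C6, C8 and C9 make up a ring of three at the transition state.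

Three questions are open. Where on the path does the transition state lie? How do the two bonds of the wandering methyl carbon stand there? And how high is the barrier?

Some conventions are needed to follow the path. For bonding, the bond orders are of Wiberg's kind, in the IAO basis and the charges are IAO charges. For energies, barriers are counted from the minimum at the reactant end of the path; unless something else is named they are given in electronic energy, in the gas phase, at B3LYP-D3(BJ)/def2-SVP.

Where do the atoms stand near the start of the stretch in which the bonds change? The thing to look at is the methyl carbon and its distance to each of the two carbons, and the calculation gives that at 2% of the stretch of the path in which the bonds change the electronic energy at B3LYP-D3(BJ)/def2-SVP in the gas phase is 43.5 kcal/mol above the minimum at the reactant end of the path, with C8-C6 at 2.27 Å (bond order 0.05), C8-C9 at 1.57 Å (0.97).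

Next, does the path show any pause between the two ends? According to the calculation, the path runs in one stage.

Where does the transition state lie? The calculation finds that the transition state comes at 48% of the stretch of the path in which the bonds change, and judged by how far the bond changes have come, the transition state is central.

How is the methyl carbon held close to that place? Again the two distances from C8 and their bond orders are what to look at, and the calculation gives that at 50% of the stretch of the path in which the bonds change the electronic energy at B3LYP-D3(BJ)/def2-SVP in the gas phase is 67.0 kcal/mol above the minimum at the reactant end of the path, with C8-C6 at 2.00 Å (bond order 0.43), C8-C9 at 1.93 Å (0.47).

When does each of the two bonds reach the middle of its own change? By the calculation, C8-C9 reaches half of its change at 46% of the stretch of the path in which the bonds change, and C8-C6 reaches half of its change at 53% of that stretch.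

How high is the barrier for this shift of a methyl group? The path's own level gives a barrier of 67.0 kcal/mol in electronic energy above the minimum at the reactant end of the path at B3LYP-D3(BJ)/def2-SVP in the gas phase. On the same geometries the second level gives a barrier of 64.7 kcal/mol in electronic energy above the minimum at the reactant end of the path at ωB97M-V/def2-TZVP//B3LYP-D3(BJ)/def2-SVP in the gas phase.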